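The forecaster reasoned that an allyl aryl ether such as `[CH2:5]=[CH:2][CH2:3][O:8][c:10]1[cH:1][cH:7][cH:9]c(F)c1` should rearrange in a single pericyclic event through a ring of six reacting atoms in the chair shape. The drawn structures fix the bookkeeping. The ether oxygen O8 sits on ring carbon C10 and carries the allyl chain through C3. The chain runs from C3 through C2 to the terminal carbon C5. C1 is the ring carbon next to C10, and the fluorine stands on the ring carbon opposite C1. In the product `[CH2:3]=[CH:2][CH2:5][C@H:1]1[CH:7]=[CH:9]C(F)=C[C:10]1=[O:8]` the bond O8-C3 breaks and the bond C1-C5 forms. C10-O8 rises to a double bond, and the double bond of the allyl chain moves from one end to the other: C3-C2 rises to a double bond while C2-C5 drops to a single bond. The six ring atoms of the transition state are therefore C1, C10, O8, C3, C2 and C5.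

On the geometry, the forecaster expected the breaking of the carbon-oxygen bond to run in front of the making of the carbon-carbon bond. It reasoned that the oxygen is on its way to a strong carbonyl group, and that the cost of disturbing the ring should fall due only when the new bond closes. The forming bond should therefore still be long at the saddle point, and the breaking bond was expected to be stretched to a lesser distance. The forecaster judged that both changes would be partial, so the transition state should be central. For the fluorine the forecaster assumed that its net effect on the barrier would be small. The forecaster thought that the loss of the ring's cyclic conjugation should cost energy, but that the pericyclic route would keep the barrier within reach, and it guessed the height on those grounds.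

Now the calculation. At the saddle point it places C1-C5 at 2.21 Å and O8-C3 at 2.12 Å at the transition state. For reference, the path starts with O8-C3 measuring 1.42 Å at the reactant end of the path and closes with C1-C5 measuring 1.56 Å at the product end of the path. To describe how the electrons are distributed, the charges are IAO charges and the bond orders are of Wiberg's kind, in the IAO basis, at B3LYP-D3(BJ)/def2-SVP. The calculation gives O8-C3 with a bond order of 0.30 at the transition state and C1-C5 with a bond order of 0.37. Within the allyl chain it finds C3-C2 with a bond order of 1.51 and C2-C5 with a bond order of 1.43, and on the oxygen side C10-O8 with a bond order of 1.44. Expressed as progress, O8-C3 has made 69% of its change in bond order, whereas C1-C5 has made 39% of its change in bond order. On the sequence, along the path O8-C3 changes before C1-C5, and the path has a single stage. The oxygen carries a charge of -0.33 e on O8 at the reactant end of the path and a charge of -0.45 e on O8 at the transition state. As a measure of the position of the saddle point, on average the two forming and breaking bonds stand at 54% of their change in bond order.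

For the energies, energies are given in electronic energy at ωB97M-V/def2-TZVP//B3LYP-D3(BJ)/def2-SVP in the gas phase, unless something else is named, and a barrier is counted from the reactant at its lowest located minimum. The calculation gives a barrier of 39.6 kcal/mol in electronic energy above the reactant at its lowest located minimum at ωB97M-V/def2-TZVP//B3LYP-D3(BJ)/def2-SVP in the gas phase. The dienone side comes out with a reaction energy of 7.2 kcal/mol in electronic energy between the separate, relaxed molecules of the two sides at ωB97M-V/def2-TZVP//B3LYP-D3(BJ)/def2-SVP in the gas phase.

The guesses can now be taken one by one. On the position of the saddle point, the blind forecast that the transition state would be central holds: the transition state is central. On the forming bond, the blind forecast of 2.22 Å for C1-C5 at the transition state came out 0.01 Å too long, which counts as a hit. On the breaking bond, the forecast of 1.95 Å for O8-C3 came out 0.17 Å too short. On the height of the climb, the blind forecast of 31.0 kcal/mol for the barrier in electronic energy above the reactant at its lowest located minimum at ωB97M-V/def2-TZVP//B3LYP-D3(BJ)/def2-SVP in the gas phase came out 8.6 kcal/mol too low.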